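Let us stay with the drawing for a while: `O=[c:2]1[o:1][n:5][c:7](-[c:9]2ccc(-c3ccncc3)o2)[o:8]1>>O=[C:2]=[O:1].c1cc(-c2cc[c:9]([N:5]=[C:7]=[O:8])o2)ccn1`. On the left stands a five-membered ring of C2, O1, N5, C7 and O8. C2 sits between O1 and O8 and carries a further oxygen by a double bond. N5 sits next to O1, and its other ring neighbour is C7. C7 is bonded to C9, a carbon of a furan ring, and the furan bears a pyridine ring on its other carbon next to the furan oxygen. On the right, C9 is bonded to N5, and N5, C7 and O8 make a chain of double bonds. The furan and the pyridine look the same on both sides. C2 departs with O1 and the further oxygen.

Now the bonds. C9-N5 forms. C9-C7 breaks, N5-O1 breaks and C2-O8 breaks. C7-O8 rises to a double bond, and O1-C2 rises to a double bond. So C9 trades C7 for N5, and the ring comes apart.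

As drawn, from left to right, this step is a loss of carbon dioxide from a dioxazolone to an isocyanate (the Lossen type).

How high is the saddle point for all of this, and how far does that number differ from level to level? We find the saddle point and the minima on both sides by optimisation at B3LYP-D3(BJ)/def2-SVP, and every other level here is a single point on those geometries. What follows is electronic energy at B3LYP-D3(BJ)/def2-SVP in the gas phase, with each barrier counted from the reactant at its lowest located minimum, wherever nothing else is named. For the step as drawn, the calculation gives a 40.2 kcal/mol barrier above the reactant at its lowest located minimum, in electronic energy at B3LYP-D3(BJ)/def2-SVP in the gas phase. And what separates the two sides? We write down a reaction energy that comes to -43.7 kcal/mol between the separate, relaxed molecules of the two sides, in electronic energy at B3LYP-D3(BJ)/def2-SVP in the gas phase.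

Now the single points, one level after the other. We take PBE0-D3(BJ)/def2-TZVP. Computed for the saddle point is a 44.7 kcal/mol barrier above the reactant at its lowest located minimum, in electronic energy at PBE0-D3(BJ)/def2-TZVP//B3LYP-D3(BJ)/def2-SVP in the gas phase. For the two sides there is a reaction energy that comes to -39.1 kcal/mol between the separate, relaxed molecules of the two sides, in electronic energy at PBE0-D3(BJ)/def2-TZVP//B3LYP-D3(BJ)/def2-SVP in the gas phase. Going from B3LYP-D3(BJ)/def2-SVP to PBE0-D3(BJ)/def2-TZVP//B3LYP-D3(BJ)/def2-SVP, in electronic energy in the gas phase, raises the barrier, counted from the reactant at its lowest located minimum, by 4.5 kcal/mol.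

Then we take ωB97X-D/def2-TZVP on the same structures. The saddle point now carries a 44.6 kcal/mol barrier above the reactant at its lowest located minimum, in electronic energy at ωB97X-D/def2-TZVP//B3LYP-D3(BJ)/def2-SVP in the gas phase. The two sides come out with a reaction energy that comes to -44.8 kcal/mol between the separate, relaxed molecules of the two sides, in electronic energy at ωB97X-D/def2-TZVP//B3LYP-D3(BJ)/def2-SVP in the gas phase. Going from B3LYP-D3(BJ)/def2-SVP to ωB97X-D/def2-TZVP//B3LYP-D3(BJ)/def2-SVP, in electronic energy in the gas phase, raises the barrier, counted from the reactant at its lowest located minimum, by 4.4 kcal/mol.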